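Exam question: for the step `COC(=O)[C:8]1=[C:3](C=O)[CH2:6][N:5]=[N:9][CH2:2]1>>COC(=O)[C:8]([C:3](C=O)=[CH2:6])=[CH2:2].[N:5]#[N:9]`, how high is the barrier, how long are the two breaking bonds at the transition state, and does that transition state come early?

The forecaster could see the structures, the bonds that change, the level and the medium, and it could see no number of the calculation. The ring of the reactant `COC(=O)[C:8]1=[C:3](C=O)[CH2:6][N:5]=[N:9][CH2:2]1` has six atoms, in the order C8, C3, C6, N5, N9, C2. The ester group stands on C8 and the aldehyde group on C3, the two carbons of the ring double bond, while N5 and N9 are joined by a double bond and sit between the methylene carbons C6 and C2. C6 is joined to C3 and C2 to C8, so C6-N5 lies on the side of the aldehyde group and C2-N9 on the side of the ester group. On the product side stand the diene `[CH2:6]=[C:3](C=O)[C:8](=[CH2:2])C(=O)OC` and dinitrogen `[N:5]#[N:9]`. C6-N5 and C2-N9 break, C6-C3 and C8-C2 each rise to a double bond, C3-C8 drops to a single bond, and N9-N5 rises to a triple bond. The two nitrogen atoms leave the ring as one molecule, and C2, C8, C3 and C6 remain as an open chain.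

The step drawn here, read from left to right, is a retro-Diels-Alder loss of dinitrogen from a 3,6-dihydropyridazine to a diene.

The forecaster reasoned that the azo unit would become the triple bond of dinitrogen and that the step would be strongly exothermic. It reasoned that the transition state of so downhill a step should come early. The forecaster expected both carbon-nitrogen bonds to be stretched at that point but neither to be severed. The forecaster judged the ester group and the aldehyde group to be electron-withdrawing. It reasoned that both should conjugate with the developing diene and should lower the barrier somewhat against a bare ring. The forecaster thought the aldehyde group the stronger acceptor, so the bond on its side should run slightly ahead. It expected C6-N5 to be a little longer than C2-N9 at the transition state.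

Now the calculation, beginning with the energies. For these, energies are given in enthalpy at ωB97M-V/def2-TZVP//B3LYP-D3(BJ)/def2-SVP in the gas phase, unless something else is named, and a barrier is counted from the minimum at the reactant end of the path. The step has a reaction energy in enthalpy between the minima at the two ends of the path at ωB97M-V/def2-TZVP//B3LYP-D3(BJ)/def2-SVP in the gas phase that comes to -42.8 kcal/mol. The climb to the transition state is a 10.1 kcal/mol barrier in enthalpy above the minimum at the reactant end of the path at ωB97M-V/def2-TZVP//B3LYP-D3(BJ)/def2-SVP in the gas phase. The blind forecast of 23.0 kcal/mol for the barrier in enthalpy above the minimum at the reactant end of the path at ωB97M-V/def2-TZVP//B3LYP-D3(BJ)/def2-SVP in the gas phase came out 12.9 kcal/mol too high.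

The geometry comes next. On the aldehyde side the optimised structures have C6-N5 at 1.50 Å at the reactant end of the path and C6-N5 at 1.73 Å at the transition state. The forecast of 2.12 Å for C6-N5 came out 0.39 Å too long. On the ester side the path has C2-N9 at 1.51 Å at the reactant end of the path and C2-N9 at 1.92 Å at the transition state. The forecast of 2.05 Å for C2-N9 came out 0.13 Å too long, which counts as a hit. C6-N5 at the transition state, 1.73 Å, is shorter than C2-N9, 1.92 Å. The forecast that C6-N5 would run ahead and be the longer of the two does not hold.

For the last part of the question, the look of the transition state, the charges are IAO charges and the bond orders are of Wiberg's kind, in the IAO basis, at B3LYP-D3(BJ)/def2-SVP. The nitrogen atoms start with -0.08 e on N9 at the reactant end of the path and -0.08 e on N5. Their charges then stand at -0.04 e on N9 at the transition state and -0.03 e on N5. The methylene carbons start with -0.19 e on C6 at the reactant end of the path and -0.19 e on C2. They then carry -0.19 e on C6 at the transition state and -0.22 e on C2. Of the bonds that break, the calculation has a C6-N5 bond order of 0.65 and a C2-N9 bond order of 0.52. The carbon-carbon bonds of the chain show a C6-C3 bond order of 1.21, a C8-C2 bond order of 1.32 and a C3-C8 bond order of 1.43. The pair of nitrogen atoms shows an N9-N5 bond order of 2.37. In terms of progress, C6-N5 stands at 32% of its change in bond order, and C2-N9 stands at 44% of its change in bond order. The two breaking bonds have made 38% of their change in bond order on average, with a synchronicity of 0.83 at the transition state. Along the path the bonds change in one stage. The blind forecast that the transition state would be early holds: the transition state is early.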